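For the step `Br[c:6]1[cH:9][cH:7]o[cH:3]1.C[C:4](c1ncco1)=[S:1]>>C[C@@:4]1(c2ncco2)[C@@H:7]2O[C@@H:3]([C:6](Br)=[CH:9]2)[S:1]1`, which bonds change, how high is the barrier and what margin applies to a further step of its class?

The ring in which the bonds change consists, at the saddle point, of six reacting atoms: C3, C6, C9 and C7 of one molecule, C4 and S1 of the other; the transition state is exo. As drawn, from left to right, this step is a hetero-Diels-Alder reaction of a diene with a thiocarbonyl compound. The diene is a furan with a bromine on C6. Its ring oxygen joins C3 and C7, which bear one hydrogen each, and C6 stands next to C3. As drawn, its double bonds are C6-C3 and C7-C9, linked through C9-C6. The thiocarbonyl compound is a thioketone: C4 has a double bond to S1, a methyl group and an oxazole ring, attached through the oxazole carbon between nitrogen and oxygen.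

Two bonds form, C7-C4 and C3-S1. C4-S1 drops to a single bond, C7-C9 and C6-C3 each drop to a single bond, and C9-C6 rises to a double bond. New in the product is the bridge of C4 and S1 spanning C7 and C3, and C6, with its bromine, is now an alkene carbon.

In the steps of this class two molecules meet at the saddle point; either barrier is a height above the separated molecules; energies, harmonic frequencies and geometries are from B3LYP-D3(BJ)/def2-SVP, each gas ideal, 1 atm, 298.15 K. To reach a free energy of activation the electronic barrier is corrected for zero-point energy, for thermal enthalpy and, through minus the temperature times its change, for entropy. This step's barrier: 8.2 kcal/mol in electronic energy, 23.0 kcal/mol in free energy; the correction is +14.8 kcal/mol. +14.2 kcal/mol is the entropy term by itself: where two molecules moved and turned freely, one unit does so at the saddle point, and the rest has become vibration. 148 of this class's steps give a median correction of +14.7 kcal/mol; their middle four fifths span +13.8 kcal/mol to +15.8 kcal/mol; the step told here lies inside that range. The rule to carry over: electronic barrier plus 14.7 kcal/mol gives the barrier in free energy, within 1.1 kcal/mol for at least four in five counted steps. Applied here the rule yields 22.9 kcal/mol, the calculation 23.0 kcal/mol; that leaves 0.1 kcal/mol, which is inside the margin.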